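`C/[CH:5]=[CH:3]\CC#N.N#Cc1cccc([C:4](=[O:7])[O:10][OH:2])c1>>C[C@H:5]1[C@@H:3](CC#N)[O:2]1.N#Cc1cccc([C:4]([OH:7])=[O:10])c1`

`C/[CH:5]=[CH:3]\Cl.N#Cc1cccc([C:4](=[O:7])[O:10][OH:2])c1>>C[C@H:5]1[C@@H:3](Cl)[O:2]1.N#Cc1cccc([C:4]([OH:7])=[O:10])c1`

The pair shown is made of two reactions of a single class: each time, from left to right as drawn, an epoxidation of an alkene by a peracid (the Prilezhaev reaction).

The cyanomethyl member and the chloro member share one reactant on the left-hand side, the peracid `N#Cc1cccc([C:4](=[O:7])[O:10][OH:2])c1`, and one product on the right-hand side, the carboxylic acid `N#Cc1cccc([C:4]([OH:7])=[O:10])c1`. The other molecule on the left is an alkene in which C5, bearing a methyl group, is double-bonded to C3: `C/[CH:5]=[CH:3]\CC#N` in the cyanomethyl member and `C/[CH:5]=[CH:3]\Cl` in the chloro member. On the right stands an epoxide, `C[C@@H:5]1[O:2][C@@H:3]1CC#N` in the cyanomethyl member and `C[C@@H:5]1[O:2][C@@H:3]1Cl` in the chloro member, in which C5, C3 and O2 make up a three-membered ring. The right-hand side has the new bonds C5-O2, C3-O2 and H2-O7, while O2-H2 and O2-O10 are gone. The C5-C3 bond drops to a single bond, as does the C4-O7 bond, and the O10-C4 bond rises to a double bond. The one group changed is the substituent on C3: a cyanomethyl group in the cyanomethyl member, a chlorine atom in the chloro member. On both sides of each reaction this group sits directly on C3, an atom whose bonds change; on the right-hand side, C3 is a ring carbon bonded to O2. In the cyanomethyl member, a methylene carbon is bonded to C3, and the cyano group stands on that methylene, one carbon away from C3.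

A difference of 1.0 kcal/mol or less is too close to call; above that, the lower reaction energy is the more negative or less positive one; gas phase and electronic energy are common to the four reaction energies; at neither level is a structure relaxed again: reactants and products stand as optimised at B3LYP-D3(BJ)/def2-SVP; for both members the reaction energy is taken between the separate, relaxed molecules of the two sides, right-hand side less left-hand side.

At B3LYP-D3(BJ)/def2-SVP the cyanomethyl member shows a reaction energy of -51.8 kcal/mol, the chloro member one of -50.6 kcal/mol: a difference of 1.2 kcal/mol, and the cyanomethyl member lies lower.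

For the reaction energy at B3LYP-D3(BJ)/def2-TZVP the calculation returns -49.1 kcal/mol for the cyanomethyl member and -47.9 kcal/mol for the chloro member, so that the cyanomethyl member lies 1.2 kcal/mol lower.

The chloro member's reaction energy less the cyanomethyl member's equals the energy of an exchange on paper, in which the chloro member's reaction runs forwards and the cyanomethyl member's backwards.

Putting B3LYP-D3(BJ)/def2-TZVP in place of B3LYP-D3(BJ)/def2-SVP shifts the cyanomethyl member's reaction energy by +2.7 kcal/mol and the chloro member's by +2.7 kcal/mol: the difference stays at +1.2 kcal/mol, the same to the tenth.

For this class the count runs over 756 pairs, which draw on 492 reactions: signs aside, the median is 2.8 kcal/mol for a reaction energy's shift and 0.2 kcal/mol for a difference's change, and 0.5 kcal/mol bounds the change in eight pairs out of ten; a lower member is named at B3LYP-D3(BJ)/def2-SVP in 418 pairs; at B3LYP-D3(BJ)/def2-TZVP that member stays lower in 401, gives way in none, and the call is too close in 17; this pair is one of the pairs counted for the class.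

Looking ahead to the next pair of this class, take the difference at B3LYP-D3(BJ)/def2-TZVP to be its value at B3LYP-D3(BJ)/def2-SVP: within 0.5 kcal/mol of that value eight times out of ten; in 401 of the 418 ranked pairs the lower member stays the same; single reaction energies are shifted at least twice as much, 2.8 kcal/mol against 0.2 kcal/mol in the median; what is measured is the change of level, not the error of either level.

In this pair the difference is the same to the tenth at both settings, within the rule's 0.5 kcal/mol; and the cyanomethyl member keeps the lower reaction energy from B3LYP-D3(BJ)/def2-SVP to B3LYP-D3(BJ)/def2-TZVP.

How often such an estimate holds was counted on some computed cases of the class; for further cases it may hold less often.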